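`O=c1o[cH:2][cH:8][cH:6][c:7]1C(F)(F)F.FC(F)(F)[C:4]#[CH:5]>>O=C1O[C@H:2]2[CH:8]=[CH:6][C@:7]1(C(F)(F)F)[CH:5]=[C:4]2C(F)(F)F`

`O=c1o[cH:2][cH:8][cH:6][c:7]1C(F)(F)F.c1csc([C:4]#[CH:5])c1>>O=C1O[C@H:2]2[CH:8]=[CH:6][C@:7]1(C(F)(F)F)[CH:5]=[C:4]2c1cccs1`

Taken from left to right as drawn, each of the two reactions is a Diels-Alder reaction of a 2-pyrone with an alkyne.

One group separates the two reactions: the substituent on C4 of the alkyne, a trifluoromethyl group in the trifluoromethyl member and a 2-thienyl group in the 2-thienyl member. On the left-hand side of each reaction stand two molecules. The pyrone is the same in both members, with a trifluoromethyl group of its own on C7 and a hydrogen on each of C2, C8 and C6. The other molecule is a terminal alkyne, with a hydrogen on C5 and the varied group on C4. On the right-hand side of each reaction stands one bridged bicyclic molecule.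

For both members, C7-C5 and C2-C4 are the new bonds, each joining a carbon of the pyrone to a carbon of the alkyne. C6-C8 rises to a double bond. C7-C6 drops to a single bond, and C8-C2 drops to a single bond. The triple bond C5-C4 of the left-hand side is a double bond on the right-hand side. No pair of atoms bonded on the left-hand side is parted on the right-hand side. C2 and C7 are the bridgeheads: the ring oxygen and the carbonyl carbon form one bridge between them, C8 and C6 a second, C5 and C4 a third.

The varied group stands on C4 on both sides, directly on an atom whose bonds change. On the left-hand side that atom belongs to the triple bond; on the right-hand side it belongs to the double bond and is also bonded to C2.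

Lower means more negative or less positive, and a lower member is named only where the two differ by more than 1.0 kcal/mol; either member's reaction energy is a difference between the separate, relaxed molecules of the two sides: right-hand side less left-hand side; at neither level is a structure relaxed again: reactants and products stand as optimised at B3LYP-D3(BJ)/def2-SVP; the four reaction energies are electronic energies, computed for the gas phase.

The trifluoromethyl member has a reaction energy of -43.9 kcal/mol at B3LYP-D3(BJ)/def2-SVP, the 2-thienyl member one of -37.9 kcal/mol; the two differ by 6.0 kcal/mol, with the trifluoromethyl member the lower.

At ωB97M-V/def2-TZVP the reaction energy of the trifluoromethyl member is -45.9 kcal/mol and that of the 2-thienyl member -40.2 kcal/mol; the difference comes to 5.7 kcal/mol, and the lower value belongs to the trifluoromethyl member.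

Subtracting the trifluoromethyl member's reaction energy from the 2-thienyl member's gives the energy of a formal exchange: the 2-thienyl member's reaction forwards, the trifluoromethyl member's backwards.

The step from B3LYP-D3(BJ)/def2-SVP to ωB97M-V/def2-TZVP changes the reaction energy of the trifluoromethyl member by -2.0 kcal/mol and that of the 2-thienyl member by -2.3 kcal/mol; the difference reads +6.0 kcal/mol at B3LYP-D3(BJ)/def2-SVP and +5.7 kcal/mol at ωB97M-V/def2-TZVP and so changes by 0.3 kcal/mol.

From 320 reactions of this class 550 pairs were formed and counted: this change of level shifts a reaction energy by 2.0 kcal/mol and the difference within a pair by 0.4 kcal/mol, median sizes; in eight pairs out of ten the difference changes by at most 0.9 kcal/mol; a lower member can be named at B3LYP-D3(BJ)/def2-SVP in 430 pairs: at ωB97M-V/def2-TZVP the same member is lower in 405, the other in none, and the call is too close in 25; the pairs counted for the class include this pair.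

For a pair of the class that was not counted, estimate the difference at ωB97M-V/def2-TZVP by the one at B3LYP-D3(BJ)/def2-SVP; eight times out of ten the two lie within 0.9 kcal/mol; the ranking is kept in 405 of 430 ranked pairs; one reaction energy alone shifts by 2.0 kcal/mol in the median, at least double the 0.4 kcal/mol of a difference; what is measured is the change of level, not the error of either level.

This pair: a change of 0.3 kcal/mol in the difference, within the 0.9 kcal/mol that covers eight pairs in ten; and the trifluoromethyl member keeps the lower reaction energy from B3LYP-D3(BJ)/def2-SVP to ωB97M-V/def2-TZVP.

How often such an estimate holds was counted on some computed cases of the class; for further cases it may hold less often.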